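`Br[C:3]#[N+:7][O-:2].CC/[CH:9]=[CH:5]/[N+](=O)[O-]>>CC[C@@H:9]1[C:3](Br)=[N:7][O:2][C@H:5]1[N+](=O)[O-]`

`Br[C:3]#[N+:7][O-:2].O=[N+]([O-])/[CH:5]=[CH:9]/C1CC1>>O=[N+]([O-])[C@H:5]1[O:2][N:7]=[C:3](Br)[C@@H:9]1C1CC1`

The pair shown is made of two reactions of a single class: from left to right as drawn, a 1,3-dipolar cycloaddition of a nitrile oxide to an alkene each time.

One swap separates the two: the group on C9, ethyl in the ethyl member and cyclopropyl in the cyclopropyl member. The left-hand side of each member holds two molecules. One is the nitrile oxide, with bromine on C3, C3 triply bonded to N7, and N7 bonded to O2; N7 carries a formal positive charge and O2 a formal negative one. The other is the alkene, with its double bond between C9 and C5, a nitro group on C5 and the varied group on C9. The right-hand side of each member is one molecule, built on a ring of five atoms running O2, N7, C3, C9, C5. New on the right are C3-C9 and O2-C5, and these two bonds close the ring. C3-N7 is a double bond there in place of the triple bond, and C9-C5 drops to a single bond. The formal charges on N7 and O2 are gone. The varied group sits directly on C9, an atom whose bonds change, on both sides: on the left C9 is an alkene carbon, on the right a ring carbon bonded to C3 and C5.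

The level B3LYP-D3(BJ)/def2-SVP and the gas phase are common to the four reaction energies; neither kind of energy has structures of its own: structures and harmonic frequencies are those of B3LYP-D3(BJ)/def2-SVP; one definition serves both members: right-hand side less left-hand side, taken between the separate, relaxed molecules of the two sides; lower means more negative or less positive, and a lower member is named only where the two differ by more than 1.0 kcal/mol; in the zero-point-corrected energy each molecule's electronic energy is raised by the zero-point energy of its harmonic vibrations. In electronic energy the ethyl member shows a reaction energy of -49.1 kcal/mol, the cyclopropyl member one of -47.1 kcal/mol: the ethyl member is lower in reaction energy by 2.0 kcal/mol. The reaction energies in the zero-point-corrected energy are -45.6 kcal/mol (the ethyl member) and -43.7 kcal/mol (the cyclopropyl member); the ethyl member's reaction energy is the lower of the two, by 1.9 kcal/mol. The difference, the cyclopropyl member's reaction energy less the ethyl member's, is itself a reaction energy: that of a formal exchange, the cyclopropyl member's reaction run forwards and the ethyl member's run backwards. The ethyl member's reaction energy shifts by +3.5 kcal/mol between electronic energy and the zero-point-corrected energy; the cyclopropyl member's shifts by +3.4 kcal/mol; the difference reads +2.0 kcal/mol in electronic energy and +1.9 kcal/mol in the zero-point-corrected energy and so changes by 0.1 kcal/mol. From 961 reactions of this class 865 pairs were formed and counted: a pair's difference changes by a median of 0.3 kcal/mol, against 3.8 kcal/mol for a reaction energy alone, both as sizes; in eight pairs out of ten the change is 0.6 kcal/mol or less; ranking is possible in electronic energy for 624 pairs: in the zero-point-corrected energy the ranking comes out the same in 595, opposite in none, too close to call in 29; that count includes this pair. If the pair is a new one of this class, estimate the difference in the zero-point-corrected energy by the one in electronic energy; eight times out of ten the two lie within 0.6 kcal/mol; of the 624 ranked pairs the ranking survives in 595; the 0.3 kcal/mol of a difference compares with 3.8 kcal/mol for a reaction energy on its own: at least double; the counts compare one setting with the other and give no verdict on the harmonic treatment. For this pair the rule is off by 0.1 kcal/mol, a miss within the 0.6 kcal/mol that covers eight pairs in ten; in electronic energy as in the zero-point-corrected energy, the lower reaction energy belongs to the ethyl member.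

How often such an estimate holds was counted on some computed cases of the class; for further cases it may hold less often.

The electronic reaction energies are better taken from ωB97M-V/def2-TZVP, which on the same geometries gives -56.9 kcal/mol for the ethyl member and -55.4 kcal/mol for the cyclopropyl member.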